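`N#C[C-:2]=[N+:7]=[C:9](N)N.[H][H]`

Two bonds have to be made, C2-Ha and C2-Hb, and one has to be broken, Ha-Hb. I start from that list and work outward.

The reaction is `N#C[C-:2]=[N+:7]=[C:9](N)N.[H][H]>>N#C[CH2:2][N:7]=[C:9](N)N`. The one partner is `N#C[C-:2]=[N+:7]=[C:9](N)N`. C2 carries the formal negative charge and a cyano group. N7 beside it carries the formal positive charge and is drawn with double bonds to both C2 and C9. C9 holds two amino groups. The other partner is `[H][H]`, just two hydrogen atoms. In the product `N#C[CH2:2][N:7]=[C:9](N)N` both hydrogens end up on the same carbon. C2 becomes a methylene carbon. The formal charges are gone.

So a single atom takes both ends of the hydrogen molecule. C2, Ha and Hb make a three-membered ring of reacting atoms. I note the skeleton too. C2-N7 drops to a single bond as drawn. That bond lies outside the little ring. I leave it there and keep to the three bonds of the hydrogens.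

My questions are these. Do the two hydrogens arrive on C2 as a pair, or does one go across while the other waits? Where on the path does the transition state lie? How high is the barrier?

I need conventions before any number. For the energies, barriers are counted from the complex of the two partners; unless something else is named they are given in electronic energy, in the gas phase, at B3LYP-D3(BJ)/def2-SVP. For the bonds, the bond orders are of Wiberg's kind, in the IAO basis.

Now I walk the path from the reactant end. I pick a point on the way up and look at the triangle. What I want to see is how the two hydrogens stand to C2, and what is left of the link between them. In the calculation, 24% into the stretch of the path in which the bonds change, the electronic energy at B3LYP-D3(BJ)/def2-SVP in the gas phase stands at 9.0 kcal/mol above the complex of the two partners; C2-Ha is 2.48 Å long (bond order 0.12), C2-Hb is 1.71 Å long (0.19), Ha-Hb is 0.83 Å long (0.76).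

I commit to that picture and move on. Next question: where is the top? According to the computed path, the transition state comes at 40% of the stretch of the path in which the bonds change.

Then I take a point just past the top. I look at the same three distances again. I watch Hb in particular, and I check whether Ha still has a partner. There, 51% into the stretch of the path in which the bonds change, the electronic energy at B3LYP-D3(BJ)/def2-SVP in the gas phase stands at 10.5 kcal/mol above the complex of the two partners; C2-Ha is 2.27 Å long (bond order 0.28), C2-Hb is 1.14 Å long (0.80), Ha-Hb is 1.40 Å long (0.11).

That leaves the sequence of the two new bonds to carbon. Both hydrogens end on C2, and the question is which bond gets there ahead of the other. On this the answer is plain: along the path C2-Hb changes before C2-Ha. For the hydrogen molecule's own bond, along the path C2-Ha lags behind Ha-Hb.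

How many stages does that make? By the computed profile, the path runs in one stage.

The height is the remaining item. The top of this path corresponds to a barrier of 13.9 kcal/mol in electronic energy above the complex of the two partners at B3LYP-D3(BJ)/def2-SVP in the gas phase. On the same geometries, the second method yields a barrier of 23.2 kcal/mol in electronic energy above the complex of the two partners at ωB97M-V/def2-TZVP//B3LYP-D3(BJ)/def2-SVP in the gas phase.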